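Notes to self on the fork in this addition, read off the drawings and worked through in order.

Two molecules go in. In `O=[C:3]=[C:6](Cl)Cl` the carbonyl carbon C3 carries the oxygen and is doubly bonded to C6, and C6 carries two chlorines. In `CC[C:7]#[C:2]COC(C)=O` the triple bond joins C7 and C2. C7 carries an ethyl group. C2 carries a methylene group, and that methylene holds the acetate ester. So neither molecule has two alike ends, and the ends can pair up in two ways. The paths are named for the alkyne carbon that bonds to C3: C2 is the heavier-group carbon and C7 is the lighter-group carbon.

Two bonds form on each path. The heavier-group carbon to carbonyl carbon path is `O=[C:3]=[C:6](Cl)Cl.CC[C:7]#[C:2]COC(C)=O>>CC[C:7]1=[C:2](COC(C)=O)[C:3](=O)[C:6]1(Cl)Cl`, where C3-C2 forms and C6-C7 forms. The lighter-group carbon to carbonyl carbon path is `O=[C:3]=[C:6](Cl)Cl.CC[C:7]#[C:2]COC(C)=O>>CC[C:7]1=[C:2](COC(C)=O)[C:6](Cl)(Cl)[C:3]1=O`, where C3-C7 forms and C6-C2 forms. On both, C6-C3 drops to a single bond and C7-C2 drops to a double bond. Each product as drawn holds a four-membered ring with one ring double bond. The two products differ in what sits beside the ring carbonyl: the carbon with the acetate-bearing methylene in one, the carbon with the ethyl group in the other.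

Open questions. How far along is each new bond at each transition state? Do the two bonds of a path keep pace? How high is each barrier from the shared start, and which path has the smaller one?

Take the heavier-group carbon to carbonyl carbon path. Its saddle point shows C6-C7 at 2.84 Å and C3-C2 at 1.84 Å at the transition state of the heavier-group carbon to carbonyl carbon path. For the progress figures, the bond orders are of Wiberg's kind, in the IAO basis, at B3LYP-D3(BJ)/def2-SVP. On average the two forming bonds stand at 26% of their change in bond order at the transition state of the heavier-group carbon to carbonyl carbon path. That structure also has a synchronicity of 0.31 at the transition state of the heavier-group carbon to carbonyl carbon path.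

Now the lighter-group carbon to carbonyl carbon path. Its saddle point has C6-C2 at 2.77 Å and C3-C7 at 1.74 Å at the transition state of the lighter-group carbon to carbonyl carbon path. On average the two forming bonds stand at 32% of their change in bond order. The same structure comes with a synchronicity of 0.36 at the transition state of the lighter-group carbon to carbonyl carbon path.

Now the energies, and the convention for them: what follows is electronic energy at ωB97M-V/def2-TZVP on geometries from B3LYP-D3(BJ)/def2-SVP in the gas phase, with each barrier counted from the separated molecules, wherever nothing else is named. Both paths begin from the same two molecules as drawn. From the heavier-group carbon to carbonyl carbon path to the lighter-group carbon to carbonyl carbon path the barrier in electronic energy above the separated molecules at ωB97M-V/def2-TZVP//B3LYP-D3(BJ)/def2-SVP in the gas phase goes up by 3.1 kcal/mol, from 10.5 kcal/mol to 13.6 kcal/mol. On these barriers, the heavier-group carbon to carbonyl carbon path is favoured over the lighter-group carbon to carbonyl carbon path, of the paths computed.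

What about the far end of each path, the two ring products? The reaction energy in electronic energy between the separate, relaxed molecules of the two sides at ωB97M-V/def2-TZVP//B3LYP-D3(BJ)/def2-SVP in the gas phase on the heavier-group carbon to carbonyl carbon path, -59.3 kcal/mol, and that on the lighter-group carbon to carbonyl carbon path, -59.8 kcal/mol, are about the same.

Back to the saddle points, one question at a time. Which new bond has come further on each path? C3-C2 is further along than C6-C7 at the transition state of the heavier-group carbon to carbonyl carbon path. In the distances, C3-C2 at the transition state of the heavier-group carbon to carbonyl carbon path, 1.84 Å, is shorter than C6-C7, 2.84 Å. Over on the other path, C3-C7 is further along than C6-C2 at the transition state of the lighter-group carbon to carbonyl carbon path. Its distances say the same thing: C6-C2 at the transition state of the lighter-group carbon to carbonyl carbon path, 2.77 Å, is longer than C3-C7, 1.74 Å.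

Where do the two saddle points stand along their paths? The transition state is early in both paths. How do the paths compare in bond progress? The mean share of their change in bond order that the two forming bonds have made at the transition state of the heavier-group carbon to carbonyl carbon path, 26%, is smaller than that at the transition state of the lighter-group carbon to carbonyl carbon path, 32%.

One last look at the barriers, on the geometry method: the barrier in electronic energy above the separated molecules at B3LYP-D3(BJ)/def2-SVP in the gas phase on the heavier-group carbon to carbonyl carbon path, 5.3 kcal/mol, and that on the lighter-group carbon to carbonyl carbon path, 5.9 kcal/mol, are about the same.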